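`C[CH:3](C)OC(N)[CH:7]=[O:5]`

Which of the bonds among C3, H3, C7 and O5 have to be made and broken? You can read them off the reaction as drawn: `C[CH:3](C)OC(N)[CH:7]=[O:5]>>C[C:3]1(C)OC(N)[CH:7]1[OH:5]`. A carbon-carbon bond forms, a hydrogen-oxygen bond forms, a carbon-hydrogen bond breaks and a carbon-oxygen double bond becomes a single bond: this step and the other members of its class, steps that start from one molecule, taken from two public data sets and computed anew, share this pattern of bonds. Membership goes by the changing bonds and by which of them share an atom, not by what else the molecule bears; the largest member has 10 non-hydrogen atoms.

Now let us go through the atoms, starting with the reactant, a single open chain. What does C3 carry? It is the central carbon of an isopropyl group, and it bears two methyl groups, H3 and an ether oxygen. That oxygen leads to a carbon with an amino group and a hydrogen of its own. This carbon in turn holds C7, the aldehyde carbon, which bears one hydrogen and has O5 as its carbonyl oxygen. Where does H3 end up? C3-H3 breaks and O5-H3 forms, which takes H3 from carbon to oxygen. C7-O5 drops to a single bond, and C3-C7 forms. At the saddle point, you find C3, H3, O5 and C7 as a ring of four atoms. And the product? New in it is a four-membered ring made of C3, the ether oxygen, the amino-bearing carbon and C7. C3 now bears two methyl groups, that oxygen and C7, and C7 now bears a hydroxyl group.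

Measured from the minimum at the reactant end of the path, the two barriers share one level, B3LYP-D3(BJ)/def2-SVP in the gas phase, which also gave geometries and harmonic frequencies; in this class one molecule passes through the saddle point. Zero-point energy is what a molecule's vibrations keep at absolute zero; a barrier takes in its change from starting point to saddle point. This step's barrier goes from 83.5 kcal/mol in electronic energy to 80.2 kcal/mol with zero-point energy: by -3.3 kcal/mol. 96 of this class's steps give a median correction of -3.5 kcal/mol; their middle four fifths span -4.5 kcal/mol to -2.6 kcal/mol; the step told here lies inside that range. Taking 3.5 kcal/mol off the electronic barrier of each of these steps gave the one with zero-point energy to within 1.0 kcal/mol in at least four cases in five: the margin to keep. For this step the median correction gives 80.0 kcal/mol, the computed barrier 80.2 kcal/mol: a gap of 0.2 kcal/mol, inside the margin.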